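In `COC(=O)C[N+:4](=[CH2:2])[O-:3]` the carbon C2 is a bare methylene end, doubly bonded to N4, which bears a formal positive charge. O3 stands on N4 with a formal negative charge, and N4 also carries a methylene group that leads to the methyl ester. In `O=C(C(F)(F)F)[CH:9]=[CH2:1]` the double bond C1-C9 has two unlike ends: C1 is a terminal methylene, and C9 bears one hydrogen and the trifluoroacetyl group. C2 and O3 can each bond to either alkene carbon. The reaction `COC(=O)C[N+:4](=[CH2:2])[O-:3].O=C(C(F)(F)F)[CH:9]=[CH2:1]>>COC(=O)C[N:4]1[CH2:2][CH2:1][C@@H:9](C(=O)C(F)(F)F)[O:3]1` joins C2 to C1 and O3 to C9: C2-C1 forms, O3-C9 forms, and a five-membered ring closes through N4, C2, C1, C9 and O3. This places the substituted carbon at oxygen. The reaction `COC(=O)C[N+:4](=[CH2:2])[O-:3].O=C(C(F)(F)F)[CH:9]=[CH2:1]>>COC(=O)C[N:4]1[CH2:2][C@H:9](C(=O)C(F)(F)F)[CH2:1][O:3]1` joins the ends the other way: C2-C9 forms, O3-C1 forms, and the substituted carbon stands at carbon. Each of these two connections can be made through an exo or an endo transition state, named by the trifluoroacetyl group as reference. That gives four paths from the same starting molecules.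

The forecaster reasoned that the trifluoromethyl ketone would make the alkene extremely electron poor. It reasoned that the decisive interaction would join the filled orbital of the nitrone with the empty orbital of the alkene. The forecaster expected that the filled orbital would be weighted toward oxygen and the empty one toward C1. Pairing these large ends would join O3 to C1 and C2 to C9. The forecaster expected that both paths with the substituted carbon at carbon would lie below both paths with the substituted carbon at oxygen. It expected that exo would lie below endo in the first pair, because the ester-bearing group on nitrogen should get in the way of the endo ketone. It expected that endo would lie below exo in the second pair, because the carbonyl should gain from lying over the carbon-nitrogen fragment.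

The level is ωB97M-V/def2-TZVP//B3LYP-D3(BJ)/def2-SVP in the gas phase and the energies are given in electronic energy, unless something else is named; a barrier is counted from the separated molecules. On the sequence of the four barriers, the blind forecast that the barriers would rise in the order the exo substituted carbon at carbon path, the endo substituted carbon at carbon path, the endo substituted carbon at oxygen path and the exo substituted carbon at oxygen path does not hold: in rising order of the barrier in electronic energy above the separated molecules at ωB97M-V/def2-TZVP//B3LYP-D3(BJ)/def2-SVP in the gas phase: the endo substituted carbon at carbon path, -1.1 kcal/mol; the endo substituted carbon at oxygen path, 0.1 kcal/mol; the exo substituted carbon at carbon path, 2.5 kcal/mol; the exo substituted carbon at oxygen path, 4.5 kcal/mol. The series spans a range of 5.6 kcal/mol between the lowest and the highest value of the barrier in electronic energy above the separated molecules at ωB97M-V/def2-TZVP//B3LYP-D3(BJ)/def2-SVP in the gas phase in the series. Within the pair that places the substituted carbon at carbon, the barrier in electronic energy above the separated molecules at ωB97M-V/def2-TZVP//B3LYP-D3(BJ)/def2-SVP in the gas phase of the exo substituted carbon at carbon path lies 3.6 kcal/mol above that of the endo substituted carbon at carbon path.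

The endo substituted carbon at carbon path is favoured over the endo substituted carbon at oxygen path, of the paths computed, and the barrier in electronic energy above the separated molecules at ωB97M-V/def2-TZVP//B3LYP-D3(BJ)/def2-SVP in the gas phase of the endo substituted carbon at oxygen path lies 1.2 kcal/mol above that of the endo substituted carbon at carbon path. Only a minority of the levels tried name the same path as this one. The method used for the geometries has its own values. The endo pair comes to a barrier of -8.4 kcal/mol in electronic energy above the separated molecules at B3LYP-D3(BJ)/def2-SVP in the gas phase on the endo substituted carbon at oxygen path and a barrier of -7.2 kcal/mol in electronic energy above the separated molecules at B3LYP-D3(BJ)/def2-SVP in the gas phase on the endo substituted carbon at carbon path. The exo pair comes to a barrier of -3.0 kcal/mol in electronic energy above the separated molecules at B3LYP-D3(BJ)/def2-SVP in the gas phase on the exo substituted carbon at oxygen path and a barrier of -2.5 kcal/mol in electronic energy above the separated molecules at B3LYP-D3(BJ)/def2-SVP in the gas phase on the exo substituted carbon at carbon path. As for the overall change, in rising order of the reaction energy in electronic energy between the separate, relaxed molecules of the two sides at ωB97M-V/def2-TZVP//B3LYP-D3(BJ)/def2-SVP in the gas phase: the exo substituted carbon at carbon path, -35.2 kcal/mol, and the exo substituted carbon at oxygen path, -34.8 kcal/mol, and the endo substituted carbon at carbon path, -34.7 kcal/mol, and the endo substituted carbon at oxygen path, -34.4 kcal/mol, about the same.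

Now the bonds at the transition states. The charges are IAO charges and the bond orders are of Wiberg's kind, in the IAO basis, at B3LYP-D3(BJ)/def2-SVP. The transition state is early in all four paths. Each transition state holds both new bonds in part. C2-C1 has covered 46% of the way to its product bond order at the transition state of the exo substituted carbon at oxygen path, and O3-C9 has covered 23% of the way to its product bond order. Bond by bond, at the transition state of the exo substituted carbon at oxygen path, C2-C1 is further along than O3-C9. With the substituted carbon at the other end of the dipole, new atoms pair up. C2-C9 has covered 27% of the way to its product bond order at the transition state of the exo substituted carbon at carbon path, and O3-C1 has covered 47% of the way to its product bond order. The endo transition states repeat these two pairings. C2-C1 has covered 47% of the way to its product bond order at the transition state of the endo substituted carbon at oxygen path, and O3-C9 has covered 18% of the way to its product bond order. Put the other way round, at the transition state of the endo substituted carbon at oxygen path, O3-C9 is less advanced than C2-C1. C2-C9 has covered 24% of the way to its product bond order at the transition state of the endo substituted carbon at carbon path, and O3-C1 has covered 55% of the way to its product bond order. Here O3-C1 is further along than C2-C9 at the transition state of the endo substituted carbon at carbon path.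

Now the charges at the reacting atoms. The alkene carbons of one exo path carry a charge of -0.26 e on C1 at the transition state of the exo substituted carbon at oxygen path and a charge of -0.19 e on C9. Those of one endo path carry a charge of -0.29 e on C9 at the transition state of the endo substituted carbon at carbon path and a charge of -0.12 e on C1. At the carbon of the dipole, in rising order of the charge on C2 at the transition state: the endo substituted carbon at oxygen path, -0.18 e, and the exo substituted carbon at oxygen path, -0.18 e, about the same; the endo substituted carbon at carbon path, -0.15 e, and the exo substituted carbon at carbon path, -0.15 e, about the same.

Does the charge on C2 at the transition state go along with the barrier here?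

Among the four paths, in three of the four pairs that differ in both, the lower barrier in electronic energy above the separated molecules at ωB97M-V/def2-TZVP//B3LYP-D3(BJ)/def2-SVP in the gas phase goes with the less negative charge on C2 at the transition state, in the other one with the more negative; in two further pairs the barrier differs though that charge does not.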